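Forecast first, then the numbers. The forecaster could see the structures, the bonds that change, the level, the medium and what was asked, and it saw no number of the calculation.

The step as drawn: `O=c1o[cH:6][cH:9][cH:1][cH:7]1.COC[C:8](C(=O)OC)=[CH2:2]>>COC[C@:8]1(C(=O)OC)[C@@H:7]2C(=O)O[C@@H:6]([CH:9]=[CH:1]2)[CH2:2]1`. The step drawn here, read from left to right, is a Diels-Alder reaction of a 2-pyrone with an alkene. Partner A is `O=c1[cH:7][cH:1][cH:9][cH:6]o1`, which bears C1, C6, C7 and C9, and partner B is `[CH2:2]=[C:8](COC)C(=O)OC`, which bears C2 and C8. Reading the labels off the drawing: in partner A the ring oxygen is bonded to C6 and the ring carbonyl carbon is bonded to C7, with C9 and C1 forming the chain between C6 and C7. In partner B, C8 bears the ester group and the methoxymethyl group, while C2 is a bare methylene end. Two bonds form, C7-C8 and C6-C2, and a bridged bicyclic lactone results. No bond breaks in the drawing, so the lactone bridge stays in the product.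

The forecaster reasoned that the small unsubstituted methylene end C2 would approach C6 closely. It expected C6-C2 to be the more developed bond at the transition state. The forecaster argued that C8 would become quaternary and carry both substituents. Those two groups should push the C7-C8 distance out. The forecaster concluded that the transition state would be asynchronous yet central overall. The forecaster thought that the ring of partner A would have to sacrifice part of its stabilization. The extra substituent on C8 should also make the approach harder. The forecaster expected both costs to appear in the barrier counted from the complex of the two partners.

Now the calculation. The path has a single stage, and its saddle point has a single imaginary frequency of 546i cm-1.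

Energies come in here. Unless something else is named, an energy here is an electronic energy at ωB97M-V/def2-TZVP on geometries from B3LYP-D3(BJ)/def2-SVP in the gas phase, and a barrier is counted from the complex of the two partners. For the whole step the calculation arrives at a reaction energy in electronic energy between the minima at the two ends of the path at ωB97M-V/def2-TZVP//B3LYP-D3(BJ)/def2-SVP in the gas phase that comes to -22.1 kcal/mol. What does reaching the saddle point cost each partner? The electronic distortion energy of partner A at B3LYP-D3(BJ)/def2-SVP in the gas phase, 23.0 kcal/mol, is larger than that of partner B, 13.4 kcal/mol. Set against those two costs stands an electronic interaction energy of -25.7 kcal/mol between the two distorted partners at the transition state at B3LYP-D3(BJ)/def2-SVP in the gas phase. The frontier orbitals are worth a look too, for the two possible pairings of partner A with partner B. The gap from the HOMO of partner B to the LUMO of partner A at B3LYP-D3(BJ)/def2-SVP, 5.2 eV, is smaller than the gap from the HOMO of partner A to the LUMO of partner B at B3LYP-D3(BJ)/def2-SVP, 5.5 eV.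

How high is the climb? The barrier in electronic energy above the complex of the two partners in the gas phase, always with the saddle point and the minima on both sides as optimised at B3LYP-D3(BJ)/def2-SVP, comes to 21.2 kcal/mol at B3LYP-D3(BJ)/def2-SVP, 22.2 kcal/mol at M06-2X/6-311+G(d,p), 17.4 kcal/mol at PBE0-D3(BJ)/def2-SVP, 26.4 kcal/mol at ωB97X-D/def2-TZVP and 24.2 kcal/mol at ωB97M-V/def2-TZVP. The blind forecast of 22.0 kcal/mol for the barrier in electronic energy above the complex of the two partners at ωB97M-V/def2-TZVP//B3LYP-D3(BJ)/def2-SVP in the gas phase came out 2.2 kcal/mol too low.

Next the geometry of the saddle point, one forming bond at a time. At the methylene end, the optimised structure has a C6-C2 distance of 1.98 Å at the transition state. The forecast of 2.12 Å for C6-C2 came out 0.14 Å too long, which counts as a hit. The bond to the substituted carbon comes next, with a C7-C8 distance of 2.49 Å. The forecast of 2.62 Å for C7-C8 came out 0.13 Å too long, which counts as a hit. For reference, the finished bicycle has a C6-C2 distance of 1.54 Å at the product end of the path and a C7-C8 distance of 1.58 Å.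

Distances alone give only part of the picture, so bond orders and charges are the next thing to look at. Charges are IAO charges and bond orders are Wiberg bond orders in the IAO basis, at B3LYP-D3(BJ)/def2-SVP. The two new bonds carry a bond order of 0.51 for C6-C2 at the transition state and a bond order of 0.25 for C7-C8. Around the ring of partner A the computed values are a bond order of 1.48 for C1-C9, a bond order of 1.40 for C7-C1 and a bond order of 1.28 for C9-C6. The alkene of partner B stands at a bond order of 1.38 for C8-C2. As for charge between the two molecules, partner A carries a net charge of 0.01 e on partner A at the transition state and partner B carries a net charge of -0.01 e on partner B at the transition state.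

How far have the two bonds come? C6-C2 has covered 51% of the way to its product bond order at the transition state, and C7-C8 has covered 27% of the way to its product bond order. On average the two forming bonds stand at 39% of their change in bond order. The saddle point also has a synchronicity of 0.68 at the transition state. In the motion across the saddle point, of the stretching of the two forming bonds in the imaginary mode, C6-C2 makes up 82%. At the transition state, C6-C2 is further along than C7-C8. The blind forecast that the transition state would be central does not hold: the transition state is early.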